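`FC(F)(F)[C:4]#[N+:6][O-:7].O=C1CC[CH:2]=[C:5]1Br`

Notes to self on the nitrile oxide plus bromoenone cycloaddition. The ring in which everything happens has five atoms: C4, N6 and O7 from `FC(F)(F)[C:4]#[N+:6][O-:7]`, and C2 and C5 from `O=C1CC[CH:2]=[C:5]1Br`. C4 carries the trifluoromethyl group and is drawn with a triple bond to N6; N6 has the formal positive charge, O7 the formal negative one. In the other partner C5 carries the bromine and is joined to the carbonyl carbon of a five-membered carbon ring, while C2 carries a hydrogen and is joined to a methylene group of that ring.

Reading across to the product `O=C1CC[C@H:2]2[O:7][N:6]=[C:4](C(F)(F)F)[C@@:5]12Br`: C4-C5 forms and O7-C2 forms, which counts as two new bonds. C4-N6 is drawn triple on the left and double on the right. C5-C2 drops to a single bond. The outcome is a bicycle, the new heterocycle sharing the C5-C2 edge with the cyclopentanone, and both C2 and C5 become stereocentres.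

Questions to carry along the path. How long are the two forming bonds where the stretch of bond change opens, and what is the energy there? Where along that stretch does the transition state lie? How high is the barrier? Do the bonds change in one go or in separate stages? How do the two new bonds stand on the product side of the top?

Conventions, stated once: what follows is electronic energy at B3LYP-D3(BJ)/def2-SVP in the gas phase wherever nothing else is named, with each barrier counted from the complex of the two partners; and the bond orders are of Wiberg's kind, in the IAO basis.

Start at the reactant end and look at the two gaps that have to close, from C4 to C5 and from O7 to C2. In the calculation, at 2% of the stretch of the path in which the bonds change the electronic energy at B3LYP-D3(BJ)/def2-SVP in the gas phase is 9.4 kcal/mol above the complex of the two partners, with C4-C5 at 2.57 Å (bond order 0.05), O7-C2 at 2.55 Å (0.05).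

Next thing to find is the top of the profile. On its location, the transition state lies at 35% of the stretch of the path in which the bonds change, and judged by how far the bond changes have come, the transition state is early. The height of the top comes out as a barrier of 17.0 kcal/mol in electronic energy above the complex of the two partners at B3LYP-D3(BJ)/def2-SVP in the gas phase. A single-point energy on the same geometries yields a barrier of 19.8 kcal/mol in electronic energy above the complex of the two partners at ωB97M-V/def2-TZVP//B3LYP-D3(BJ)/def2-SVP in the gas phase.

Then the question of stages. Along the path the bonds change in one stage. For each new bond there is a midpoint marker to note down: C4-C5 reaches half of its change at 49% of the stretch of the path in which the bonds change, and O7-C2 reaches half of its change at 54% of that stretch.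

Finally, move past the top toward the product and look again at the same two distances and their bond orders, with the energy alongside. Computed for that part of the path, at 77% of the stretch of the path in which the bonds change the electronic energy at B3LYP-D3(BJ)/def2-SVP in the gas phase is 7.2 kcal/mol below the complex of the two partners, with C4-C5 at 1.71 Å (bond order 0.84), O7-C2 at 1.87 Å (0.67).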